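`[H]/N=[C:4](\C)[NH:7]C[CH:5]=[CH2:9]`

Read from the structures as drawn, C4 carries a methyl group and an imine nitrogen, and its third substituent is N7, while C5 and C9 are the two carbons of a terminal vinyl group: `[H]/N=[C:4](\C)[NH:7]C[CH:5]=[CH2:9]>>[H]/N=[C:4](\C)[CH2:9][C@@H:5]1C[NH:7]1`. The bonds that change in this step: a carbon-carbon bond forms, a carbon-nitrogen bond forms, a carbon-nitrogen bond breaks and a carbon-carbon double bond becomes a single bond; the members of its class, steps that start from one molecule, drawn from two public data sets and recomputed here, share this pattern. Of a structure only the changing bonds, and which of them have an atom in common, decide on membership; 10 non-hydrogen atoms is the largest member's size. The reactant, `[H]/N=[C:4](\C)[NH:7]C[CH:5]=[CH2:9]`, is an amidine with an allyl group on N7: that nitrogen carries one hydrogen and is joined through a methylene carbon to C5. C5 bears one hydrogen and C9 bears two. The step takes N7 away from the amidine carbon as N7-C4 breaks. C4-C9 forms between the amidine carbon and the terminal vinyl carbon, N7-C5 forms between the nitrogen and the inner vinyl carbon, and C5-C9 drops to a single bond. At the saddle point, C4, C9, C5 and N7 are the reacting atoms and form a ring of four atoms. The product, `[H]/N=[C:4](\C)[CH2:9][C@@H:5]1C[NH:7]1`, holds a new three-membered aziridine ring made up of N7, C5 and the methylene carbon, and C5 is a stereocentre as drawn. C9 is now a methylene group that ties this ring to C4, which bears carbon in the place where N7 stood, and the amidine has become an imine. Gas phase, electronic energies, barriers from the minimum at the reactant end of the path; the geometries come from B3LYP-D3(BJ)/def2-SVP. -0.9 kcal/mol: by so much this step's barrier moves from B3LYP/def2-SVP, 82.4 kcal/mol, to B3LYP-D3(BJ)/def2-SVP, 81.5 kcal/mol. Its class, 182 steps computed alike, has a median of -0.7 kcal/mol for that change, with eight of ten from -1.8 kcal/mol to +0.2 kcal/mol: this step lies inside that span. Here the allowance outweighs the class's median move, -0.7 kcal/mol; take the barrier at B3LYP/def2-SVP of a next step computed alike and add the median of its class; the barrier at B3LYP-D3(BJ)/def2-SVP should lie within 1.1 kcal/mol of that: of the steps counted, eight of ten or more bear that out. Taken as it is, this step's barrier at B3LYP/def2-SVP misses the one at B3LYP-D3(BJ)/def2-SVP by 0.9 kcal/mol; with the median added it reads 81.7 kcal/mol and misses by 0.2 kcal/mol: within the allowance. This step belongs to the 182 steps counted.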